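Let us start with what is drawn on the board, `Clc1cccc([C:2]#[C:6][CH2:7][O:8][CH:3]=[CH2:5])c1`. C2 is one end of an alkyne and carries the chlorophenyl ring. C6 is the other alkyne carbon, and next to it sits the methylene C7, which is bonded to the ether oxygen O8. On the other side of O8 we have a vinyl group, C3 and then the terminal methylene C5. Going to `Clc1cccc([C:2]([CH2:5][CH:3]=[O:8])=[C:6]=[CH2:7])c1`, C5-C2 forms and O8-C7 breaks. C3-O8 rises to a double bond, which gives the aldehyde, and C7-C6 rises to a double bond, which gives the allene end. C5-C3 drops to a single bond, and C2-C6 drops from a triple to a double bond. The reacting atoms form a ring of six at the transition state.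

What would one say with no computer at hand? The forecaster reasoned that the aryl group on the carbon taking the new bond could help through conjugation, but that it should also stiffen the alkyne. It thought these effects would roughly cancel. The forecaster expected the climb to lie somewhat above that of the allyl analogue, since the linear alkyne would have to bend toward the allene shape. For the energy of the step, the forecaster argued that making a carbonyl group should pay well, while trading a conjugated alkyne for a cumulated pair of double bonds would cost some stability.

Now we need a convention: barriers are counted from the reactant at its lowest located minimum; unless something else is named they are given in electronic energy, in the gas phase, at ωB97M-V/def2-TZVP//B3LYP-D3(BJ)/def2-SVP. With that fixed, the calculation gives a barrier of 34.2 kcal/mol in electronic energy above the reactant at its lowest located minimum at ωB97M-V/def2-TZVP//B3LYP-D3(BJ)/def2-SVP in the gas phase. The blind forecast of 32.0 kcal/mol for the barrier in electronic energy above the reactant at its lowest located minimum at ωB97M-V/def2-TZVP//B3LYP-D3(BJ)/def2-SVP in the gas phase came out 2.2 kcal/mol too low. For the energy of the whole step we get a reaction energy of -20.6 kcal/mol in electronic energy between the separate, relaxed molecules of the two sides at ωB97M-V/def2-TZVP//B3LYP-D3(BJ)/def2-SVP in the gas phase. On this second quantity, the blind forecast of -13.0 kcal/mol for the reaction energy in electronic energy between the separate, relaxed molecules of the two sides at ωB97M-V/def2-TZVP//B3LYP-D3(BJ)/def2-SVP in the gas phase came out 7.6 kcal/mol too high.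

Next, the starting point of the count. Following the path back from the saddle point to the minimum where it ends, we find a barrier of 32.7 kcal/mol in electronic energy above the minimum at the reactant end of the path at ωB97M-V/def2-TZVP//B3LYP-D3(BJ)/def2-SVP in the gas phase.

Then the level of theory, with the geometries left as they are: the barrier in electronic energy above the reactant at its lowest located minimum in the gas phase, always with the saddle point and the minima on both sides as optimised at B3LYP-D3(BJ)/def2-SVP, comes to 29.5 kcal/mol at B3LYP-D3(BJ)/def2-SVP, 31.9 kcal/mol at PBE0-D3(BJ)/def2-SVP, 33.7 kcal/mol at ωB97X-D/6-311+G(d,p), 36.2 kcal/mol at ωB97X-D/def2-SVP and 34.2 kcal/mol at ωB97M-V/def2-TZVP. Against the geometry's own level, going from B3LYP-D3(BJ)/def2-SVP to PBE0-D3(BJ)/def2-SVP//B3LYP-D3(BJ)/def2-SVP, in electronic energy in the gas phase, raises the barrier, counted from the reactant at its lowest located minimum, by 2.4 kcal/mol. Likewise, going from B3LYP-D3(BJ)/def2-SVP to ωB97X-D/6-311+G(d,p)//B3LYP-D3(BJ)/def2-SVP, in electronic energy in the gas phase, raises the barrier, counted from the reactant at its lowest located minimum, by 4.2 kcal/mol. And finally, going from B3LYP-D3(BJ)/def2-SVP to ωB97X-D/def2-SVP//B3LYP-D3(BJ)/def2-SVP, in electronic energy in the gas phase, raises the barrier, counted from the reactant at its lowest located minimum, by 6.6 kcal/mol.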